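Two bonds have to be made in `C[N+:3](=[CH2:1])[N-:8]C(=O)C(F)(F)F.O=C[CH:6]=[CH2:5]>>C[N:3]1[CH2:1][C@H:6](C=O)[CH2:5][N:8]1C(=O)C(F)(F)F`: C1-C6 and N8-C5. C1-N3 drops to a single bond, and C6-C5 drops to a single bond. As drawn, from left to right, this step is a 1,3-dipolar cycloaddition of an azomethine imine to an alkene.

In the dipole `[CH2:1]=[N+:3](C)[N-:8]C(=O)C(F)(F)F`, C1 is a methylene end doubly bonded to N3, which carries the methyl group and the formal positive charge. N3 is joined to N8, which carries the formal negative charge and the trifluoroacetyl group. In the alkene `[CH2:5]=[CH:6]C=O`, C5 is a methylene end doubly bonded to C6, and C6 bears the formyl group. C1 joins C6 and N8 joins C5, so the two partners close a ring. The drawn product `C[N:3]1[CH2:1][C@H:6](C=O)[CH2:5][N:8]1C(=O)C(F)(F)F` has a ring of five members, two of them nitrogen atoms. In it, N3 keeps the methyl group, N8 keeps the trifluoroacetyl group and C6 keeps the formyl group. The formal charges on N3 and N8 are gone from the drawing. The formyl group and the carbonyl group of the trifluoroacetyl group are drawn alike on both sides of the arrow. Every atom of the two partners appears in the product. The transition state of this path is endo, with formyl as the reference group, and s-cis.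

In what comes, the level is B3LYP-D3(BJ)/def2-SVP in the gas phase, the energies are given in electronic energy and a barrier is counted from the complex of the two partners, unless something else is named. As for the bonds, the charges are IAO charges and the bond orders are of Wiberg's kind, in the IAO basis.

Where on the path does the transition state lie? The transition state is reached at 41% of the stretch of the path in which the bonds change. How high does it stand? The calculation gives a barrier that comes to 4.1 kcal/mol above the complex of the two partners, in electronic energy at B3LYP-D3(BJ)/def2-SVP in the gas phase, beside a barrier that comes to 7.0 kcal/mol above the complex of the two partners, in electronic energy at ωB97M-V/def2-TZVP//B3LYP-D3(BJ)/def2-SVP in the gas phase. How far have the two forming bonds come there? The two forming bonds have made 31% of their change in bond order at the transition state, on average: by that measure (under 40% early, over 60% late) it is early; where it lies on the way, in per cent of the stretch, is another measure. Along the path the bonds change in one stage.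

Turning to the pairs C1, C6 and N8, C5, the point at 49% of the stretch of the path in which the bonds change has an electronic energy at B3LYP-D3(BJ)/def2-SVP in the gas phase of 3.7 kcal/mol above the complex of the two partners, with 2.31 Å for C1-C6 (bond order 0.33), 1.99 Å for N8-C5 (0.48). Then, for C1-C6 and N8-C5 once more, the point at 98% of that stretch has an energy of -27.5 kcal/mol, with 1.68 Å for C1-C6 (bond order 0.88), 1.54 Å for N8-C5 (0.92). The path goes on beyond the point at 98% of that stretch: the energy there is still 6.6 kcal/mol above the minimum at the product end of the path. For the whole step the calculation finds a -34.1 kcal/mol reaction energy between the minima at the two ends of the path, in electronic energy at B3LYP-D3(BJ)/def2-SVP in the gas phase.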